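The bonds to be made and the bonds to be given up can all be read from the labelled reaction: `C=CC[N:5]=[N+:4]=[N-:8].C[C:9]#[C:6]Br>>C=CC[n:5]1[n:4][n:8][c:6](Br)[c:9]1C`. As drawn, from left to right, this step is a 1,3-dipolar cycloaddition of an azide to an alkyne.

Two new bonds have to be made: N5-C9 and N8-C6. Neither molecule loses an atom, and the product holds every atom of both. The azide `C=CC[N:5]=[N+:4]=[N-:8]` is a chain of three nitrogens, N5, N4 and N8, joined by two double bonds, with the formal plus charge on the middle atom N4 and the formal minus charge on the end atom N8. N5 carries the allyl group, a three-carbon chain ending in a terminal carbon-carbon double bond. That double bond plays no part in the drawn change: it stands in the product as it stands in the azide. The alkyne `C[C:9]#[C:6]Br` has two reacting carbons, C9 and C6, joined by the triple bond. C9 carries a methyl group and C6 carries a bromine atom, so each alkyne carbon has one substituent and no hydrogen.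

The two molecules join end to end. N5, the nitrogen with the allyl group, pairs with C9, the carbon with the methyl group. N8, the bare end of the azide, pairs with C6, the carbon with the bromine. N4 takes no bond to carbon and stays between N5 and N8. The product has a new five-membered ring of three nitrogens and two carbons, and the formal charges of the azide are gone. C9-C6, triple in the alkyne, and N4-N8, double in the azide, are both ring bonds there.

The geometries come from B3LYP-D3(BJ)/def2-SVP; the barriers, electronic energies in the gas phase, count from the separated molecules. This step's barrier is 23.0 kcal/mol at B3LYP/def2-SVP and 15.1 kcal/mol at B3LYP-D3(BJ)/def2-SVP: it moves by -7.9 kcal/mol. Eight of ten of the 125 steps of its class computed alike show a move between -8.0 kcal/mol and -5.2 kcal/mol, with a median of -6.6 kcal/mol: this step lies inside that span. What to allow for on a next step of this class computed alike: 1.4 kcal/mol around the barrier at B3LYP/def2-SVP with the class's median added, as in eight of ten or more of these steps. For this step too the sum came within the allowance: 16.4 kcal/mol, 1.3 kcal/mol from its barrier at B3LYP-D3(BJ)/def2-SVP.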